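The question is which bonds change in the reaction `C[Si](C)(C)[C@H:4]1[CH:6]=[CH:9][O:1]1>>C[Si](C)(C)/[CH:4]=[CH:6]\[CH:9]=[O:1]` and how high the barrier of this step is.

The one bond that has to be broken is O1-C4, and no two atoms that stand apart in the reactant have to be joined. What has to be made are double bonds on links already present: O1-C9 rises to a double bond and C6-C4 rises to a double bond. C9-C6 drops to a single bond.

The reactant is a four-membered ring of one oxygen and three carbons, with one double bond in it. C4 is the saturated ring carbon: it bears one hydrogen and the trimethylsilyl group, and it is the stereocentre of the drawing. C6 and C9 are the doubly bonded ring carbons, each with one hydrogen, and O1 links C9 to C4.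

Curved arrows need two electron pairs for the whole change. The pair of O1-C4 goes into C6-C4, and the double-bond pair of C9-C6 goes into O1-C9.

The product as drawn is an open chain that runs C4, C6, C9, O1. C9 is now an aldehyde carbon and O1 its oxygen. The new double bond C6-C4 is drawn cis, with the trimethylsilyl group and C9 on the same side, and the stereocentre at C4 is gone. No hydrogen moves, the silicon stays on C4, and neither structure bears a formal charge: the two are isomers.

How high, then, is the saddle point between ring and chain?

Energies are electronic, at B3LYP-D3(BJ)/def2-SVP; the barrier is counted from the minimum at the reactant end of the path; each number in a solvent rests on single points at the gas-phase geometries and is set against the gas phase; 0.5 kcal/mol or less counts as about the same.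

The opening of the ring has a barrier of 23.8 kcal/mol in the gas phase in the calculation.

With the conductor-like model, acetonitrile lowers the barrier by 0.7 kcal/mol; toluene lowers it by 0.4 kcal/mol: the second counts as about the same as in the gas phase.

With SMD, acetonitrile lowers the barrier by 0.3 kcal/mol; toluene lowers it by 0.1 kcal/mol: both count as about the same as in the gas phase.

For each solvent the two continuum models, the conductor-like one and SMD, give barriers within 0.5 kcal/mol of each other.

The charges are IAO charges.

The labelled atoms are O1, C4, C6 and C9 as drawn, and the bonds that change at them are O1-C4, which breaks, O1-C9 and C6-C4, which rise to double bonds, and C9-C6, which drops to a single bond.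

At the transition state the labelled atoms bear 0.16 e more charge, signs aside, than at the reactant end of the path.

In every 100 steps computed alike whose labelled atoms bear over 0.10 e more charge, signs aside, at the transition state, acetonitrile in the conductor-like model lowers the barrier in 64, raises it in 15 and leaves it about the same in 21: this step belongs to the 64 with the lower barrier; in SMD acetonitrile leaves this step's barrier about the same.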